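I start with the drawing. Here is the step: `F/[C:4]([C:2](c1ccccc1)=[CH2:3])=[CH:5]/[CH3:7]>>F/[C:4](=[C:2](\c1ccccc1)[CH3:3])[CH:5]=[CH2:7]`

C7 is a methyl carbon and carries H7. It is bonded to C5, a carbon with one hydrogen and a double bond to C4. C4 bears the fluorine. C2 bears the phenyl group and is bonded to C4. C3 is the methylene end, double-bonded to C2. So H7 has to pass from C7 to C3: H7-C3 forms and H7-C7 breaks. C7-C5 rises to a double bond, and so does C4-C2. C5-C4 drops to a single bond, and so does C2-C3.

The step drawn here, read from left to right, is a [1,5]-sigmatropic hydrogen shift.

Now I turn to the calculation. The saddle point and the minima on both sides were optimised at B3LYP-D3(BJ)/def2-SVP in the gas phase. Every other level is a single point on those structures. How high is the saddle point above the reactant? How far does that number differ from level to level? What does the reaction energy come to at each level?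

The setting, unless another is named: electronic energy, B3LYP-D3(BJ)/def2-SVP, the gas phase, with a barrier measured from the reactant at its lowest located minimum.

I start from a barrier that comes to 34.0 kcal/mol in electronic energy above the reactant at its lowest located minimum at B3LYP-D3(BJ)/def2-SVP in the gas phase. Next comes a barrier that comes to 34.7 kcal/mol in electronic energy above the reactant at its lowest located minimum at B3LYP/6-31G(d)//B3LYP-D3(BJ)/def2-SVP in the gas phase. A new name on my list brings a barrier that comes to 33.4 kcal/mol in electronic energy above the reactant at its lowest located minimum at PBE0-D3(BJ)/def2-TZVP//B3LYP-D3(BJ)/def2-SVP in the gas phase. Another name brings a barrier that comes to 38.3 kcal/mol in electronic energy above the reactant at its lowest located minimum at M06-2X/def2-TZVP//B3LYP-D3(BJ)/def2-SVP in the gas phase. The last name comes with two basis sets. One gives a barrier that comes to 38.4 kcal/mol in electronic energy above the reactant at its lowest located minimum at ωB97X-D/6-311+G(d,p)//B3LYP-D3(BJ)/def2-SVP in the gas phase. The other gives a barrier that comes to 38.2 kcal/mol in electronic energy above the reactant at its lowest located minimum at ωB97X-D/def2-TZVP//B3LYP-D3(BJ)/def2-SVP in the gas phase.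

Now the reaction energies, in the same order. I begin with a reaction energy of -2.0 kcal/mol in electronic energy between the reactant and the product, each at its lowest located minimum at B3LYP-D3(BJ)/def2-SVP in the gas phase. Next comes a reaction energy of -3.2 kcal/mol in electronic energy between the reactant and the product, each at its lowest located minimum at B3LYP/6-31G(d)//B3LYP-D3(BJ)/def2-SVP in the gas phase. I write down a reaction energy of -1.4 kcal/mol in electronic energy between the reactant and the product, each at its lowest located minimum at PBE0-D3(BJ)/def2-TZVP//B3LYP-D3(BJ)/def2-SVP in the gas phase. Then I note a reaction energy of -1.0 kcal/mol in electronic energy between the reactant and the product, each at its lowest located minimum at M06-2X/def2-TZVP//B3LYP-D3(BJ)/def2-SVP in the gas phase. The two remaining entries are a reaction energy of 0.1 kcal/mol in electronic energy between the reactant and the product, each at its lowest located minimum at ωB97X-D/6-311+G(d,p)//B3LYP-D3(BJ)/def2-SVP in the gas phase and a reaction energy of -0.3 kcal/mol in electronic energy between the reactant and the product, each at its lowest located minimum at ωB97X-D/def2-TZVP//B3LYP-D3(BJ)/def2-SVP in the gas phase.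

Now I set each barrier beside the one from the geometry's own level. How large is each shift? I go down the list once more.

In electronic energy in the gas phase, the change from B3LYP-D3(BJ)/def2-SVP to B3LYP/6-31G(d)//B3LYP-D3(BJ)/def2-SVP moves the barrier, counted from the reactant at its lowest located minimum, by 0.7 kcal/mol: the two values count as about the same. Then, in electronic energy in the gas phase, the change from B3LYP-D3(BJ)/def2-SVP to PBE0-D3(BJ)/def2-TZVP//B3LYP-D3(BJ)/def2-SVP moves the barrier, counted from the reactant at its lowest located minimum, by 0.6 kcal/mol: the two values count as about the same. Next on the list, in electronic energy in the gas phase, the change from B3LYP-D3(BJ)/def2-SVP to M06-2X/def2-TZVP//B3LYP-D3(BJ)/def2-SVP raises the barrier, counted from the reactant at its lowest located minimum, by 4.3 kcal/mol. Two entries remain. For the first of them, in electronic energy in the gas phase, the change from B3LYP-D3(BJ)/def2-SVP to ωB97X-D/6-311+G(d,p)//B3LYP-D3(BJ)/def2-SVP raises the barrier, counted from the reactant at its lowest located minimum, by 4.4 kcal/mol. Last of all, in electronic energy in the gas phase, the change from B3LYP-D3(BJ)/def2-SVP to ωB97X-D/def2-TZVP//B3LYP-D3(BJ)/def2-SVP raises the barrier, counted from the reactant at its lowest located minimum, by 4.2 kcal/mol.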